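`C[C-:2]([CH:9]=[CH2:7])[N+:3](c1cccc(F)c1)=[CH2:8]`

What actually changes in this ring closure when the group on N3 is swapped?

Start with what stays the same in both reactions: the reacting skeleton. One member is drawn as `C[C-:2]([CH:9]=[CH2:7])[N+:3](c1cccc(F)c1)=[CH2:8]>>C[C:2]1=[CH:9][CH2:7][CH2:8][N:3]1c1cccc(F)c1`, and the other as `C[Si](C)(C)C[N+:3]([C-:2](C)[CH:9]=[CH2:7])=[CH2:8]>>C[Si](C)(C)C[N:3]1[C:2](C)=[CH:9][CH2:7][CH2:8]1`. In each reactant, C2 carries a methyl group, a formal negative charge and a vinyl arm made of C9 and C7, while N3 carries a formal positive charge and a double bond to the methylene carbon C8. The new bond C8-C7 forms between the two ends of that chain, closing a ring of C2, C9, C7, C8 and N3. In the same step, N3-C8 drops to a single bond, C9-C7 drops to a single bond, and C2-C9 rises to a double bond.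

One thing differs: the group on N3 is 3-fluorophenyl in one member and (trimethylsilyl)methyl in the other. N3 itself forms no new bond, but it is bonded to C8, one end of the new bond. The change therefore sits next to a reacting carbon.

Three questions are open. How high is the barrier in each member? Has C8-C7 come equally far at the transition state in the two, and do the charges on its carbons differ? Where does each step end?

The setting, unless another is named: electronic energy, ωB97M-V/def2-TZVP//B3LYP-D3(BJ)/def2-SVP, the gas phase, with a barrier measured from the reactant at its lowest located minimum. Turning to the barrier, from the (trimethylsilyl)methyl member to the 3-fluorophenyl member the barrier in electronic energy above the reactant at its lowest located minimum at ωB97M-V/def2-TZVP//B3LYP-D3(BJ)/def2-SVP in the gas phase goes down by 1.8 kcal/mol, from 11.3 kcal/mol to 9.5 kcal/mol.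

Now for the saddle points themselves. Bond orders are Wiberg bond orders in the IAO basis and charges are IAO charges, at B3LYP-D3(BJ)/def2-SVP. For the new bond and its two carbons, the two members are about the same in the share of its change in bond order that C8-C7 has made, the charge on C8 and the charge on C7, all at the transition state. Placed along the path, the transition state is early in both members.

The ring product closes off each path, and the reaction energy in electronic energy between the reactant and the product, each at its lowest located minimum at ωB97M-V/def2-TZVP//B3LYP-D3(BJ)/def2-SVP in the gas phase for the 3-fluorophenyl member, -48.4 kcal/mol, is lower than that for the (trimethylsilyl)methyl member, -43.5 kcal/mol.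

For the barrier once more, with the energies taken from the geometry optimisation itself, the barrier in electronic energy above the reactant at its lowest located minimum at B3LYP-D3(BJ)/def2-SVP in the gas phase for the (trimethylsilyl)methyl member, 12.9 kcal/mol, is higher than that for the 3-fluorophenyl member, 10.8 kcal/mol.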